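The forecaster thought at once of a four-centre swap and expected a very high barrier. The reactants are `C=CC` and `[H]/N=C(/C)N(C)O`, and the labelled reaction is `C=[CH:8]C.[H]/N=[C:9](/C)[N:4](C)O>>C[NH:4]O.[H]/N=[C:9](/C)[C:8](=C)C`. Reading the drawings: C8 is the middle carbon of the alkene and carries H8. C9 is the imine carbon of the other reactant, and it is bonded to N4, which also bears a methyl group and a hydroxyl group. Two bonds form, C9-C8 and N4-H8. Two bonds break, C8-H8 and N4-C9. The products are `CNO` and `[H]/N=C(/C)C(=C)C`. The reacting atoms form a ring of four atoms at the transition state.

The forecaster reasoned that nothing in the pair of molecules would help with the hard part. It thought that a strong carbon-hydrogen bond on a double-bond carbon would have to be given up inside a tight ring, with neither catalyst nor charged helper at hand. To the forecaster, some features should ease the cost: the imine carbon might attract the alkene's electrons, and the lone pair on nitrogen could take up the hydrogen. The forecaster argued that the conjugation of the nitrogen with the imine would be given up at the transition state, and that the hydroxyl group should make the nitrogen a poorer base. From this balance it guessed its barrier.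

On the look of the transition state, the forecaster judged that the bonds given up and the bonds won should be worth roughly the same. It expected no real driving force either way, so it concluded that the transition state would be central, as read from the moving hydrogen. The forecaster pictured the hydrogen between its two partners, and it expected both of its bonds to be clearly stretched beyond their normal lengths.

Bond orders (Wiberg, IAO basis) and IAO charges are ours, at B3LYP-D3(BJ)/def2-SVP on the geometries of the RGD1 data set. The saddle point and the energies are that set's own: electronic energies at B3LYP-D3/TZVP in the gas phase, each side as the set optimised it, each molecule on its own. The set assigned the saddle point to this reaction with a trained classifier, and it reports no path followed from it at a DFT level.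

The hydrogen comes up for inspection at once. The optimised saddle point has a C8-H8 distance of 1.62 Å at the transition state. The forecast of 1.45 Å for C8-H8 is 0.17 Å shorter than the calculated value. On the nitrogen side of the same hydrogen, the structure shows an N4-H8 distance of 1.14 Å. For this contact, the forecast of 1.30 Å for N4-H8 is 0.16 Å longer than the calculated value.

The two bonds between heavy atoms complete the ring: the geometry has a C9-C8 distance of 2.27 Å and an N4-C9 distance of 1.65 Å. The bond orders put the four changes on one scale. For the hydrogen's two bonds, C8-H8 has made 74% of its change in bond order, and N4-H8 has made 63% of its change in bond order. For the bonds at C9, C9-C8 has made 30% of its change in bond order, and N4-C9 has made 37% of its change in bond order. At the transition state, C9-C8 is less advanced than C8-H8, and N4-H8 is further along than N4-C9 at the transition state. Over the whole ring, the four forming and breaking bonds have made 51% of their change in bond order on average at the transition state. As to where the saddle point lies between the two sides: the blind forecast that the transition state would be central holds: the saddle point is central.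

That leaves the energies. Between reactants and products the calculation finds a reaction energy that comes to 2.0 kcal/mol. The way back has a reverse barrier of 77.9 kcal/mol above the separate products. In the forward direction the result is a 79.9 kcal/mol barrier above the separate reactants. Against that figure, the blind forecast of 75.0 kcal/mol for the barrier lies 4.9 kcal/mol under the calculated value.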